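`CC[n:9]1[n:8][c:3](-c2cccc(C(F)(F)F)c2)[o:1][c:6]1=O`

All right, let us stand at the board and read what sits where. The ring has five atoms. N9 carries an ethyl group, and its neighbour C6 carries a carbonyl oxygen outside the ring and is bound to O1. On the other side of O1 stands C3, which is doubly bonded to N8 and carries a phenyl ring with a trifluoromethyl group in the meta position. We write the step as `CC[n:9]1[n:8][c:3](-c2cccc(C(F)(F)F)c2)[o:1][c:6]1=O>>CC[N-:9][N+:8]#[C:3]c1cccc(C(F)(F)F)c1.O=[C:6]=[O:1]`. As drawn, from left to right, this step is a loss of carbon dioxide from a 1,3,4-oxadiazol-2(3H)-one to a nitrile imine. Two ring bonds break, C3-O1 and N9-C6, and no bond forms. On the right, C3 and N8 are drawn with a triple bond, N8 bears the positive charge and N9 the negative one, while C6 and O1 leave as carbon dioxide.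

Before any numbers, let us hear the forecaster. The forecaster expected one transition state and a path in a single stage. The forecaster reasoned that C3-O1 would stretch first, since the tightening C3-N8 linkage and the aryl ring should carry the positive character developing on C3. The forecaster argued that N9-C6 would loosen only once O1 had become a free carbonyl oxygen, since the N9 lone pair should give that bond partial double-bond character. The forecaster reasoned that a stable ring would give way to carbon dioxide and a high-energy dipole, and it concluded that the step should cost energy overall. It guessed a value for the barrier on that footing. The forecaster judged that a step of this kind with both ring bonds stretched at the saddle should have a central transition state.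

Now let us walk the path from the reactant end. Unless something else is named, an energy here is an electronic energy at B3LYP-D3(BJ)/def2-SVP in the gas phase, and a barrier is counted from the minimum at the reactant end of the path. By bond order is meant the Wiberg bond order in the IAO basis. Our eyes go to C3-O1 and N9-C6. 27% into the stretch of the path in which the bonds change, the electronic energy at B3LYP-D3(BJ)/def2-SVP in the gas phase stands at 45.1 kcal/mol above the minimum at the reactant end of the path; C3-O1 is 1.98 Å long (bond order 0.55), N9-C6 is 1.47 Å long (0.93).

Where does the transition state lie? The transition state lies at 55% of the stretch of the path in which the bonds change. The blind forecast that the transition state would be central does not hold: the two breaking bonds have made 68% of their change in bond order at the transition state, on average: by that measure (under 40% early, over 60% late) it is late; where it lies on the way, in per cent of the stretch, is another measure.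

How high is that saddle? The calculation gives a barrier in electronic energy above the minimum at the reactant end of the path at ωB97M-V/def2-TZVP//B3LYP-D3(BJ)/def2-SVP in the gas phase that comes to 61.6 kcal/mol. Beside it stands a barrier in electronic energy above the minimum at the reactant end of the path at B3LYP-D3(BJ)/def2-SVP in the gas phase that comes to 55.4 kcal/mol. The blind forecast of 38.0 kcal/mol for the barrier in electronic energy above the minimum at the reactant end of the path at B3LYP-D3(BJ)/def2-SVP in the gas phase came out 17.4 kcal/mol too low.

Do C3-O1 and N9-C6 change together or one after the other? The blind forecast that C3-O1 would change before N9-C6 along the path holds: along the path N9-C6 lags behind C3-O1. C3-O1 is half changed at 28% of the stretch of the path in which the bonds change; N9-C6 is half changed at 57% of that stretch.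

And the shape of the path as a whole? The blind forecast that the path would run in one stage holds: the path has a single stage.

We come back to C3-O1 and N9-C6 once more. 97% into the stretch of the path in which the bonds change, the electronic energy at B3LYP-D3(BJ)/def2-SVP in the gas phase stands at 49.2 kcal/mol above the minimum at the reactant end of the path; C3-O1 is 2.90 Å long (bond order 0.01), N9-C6 is 2.22 Å long (0.15). The point at 97% of that stretch is not the path's end: its energy stands 6.5 kcal/mol above the minimum at the product end of the path. Across the whole step the calculation finds a reaction energy in electronic energy between the minima at the two ends of the path at B3LYP-D3(BJ)/def2-SVP in the gas phase that comes to 42.7 kcal/mol.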